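Two molecules stand at the start. In `CC[S@@:4](=O)C1CC1` the sulfur S4 carries an ethyl group, a cyclopropyl ring and one oxygen atom. In `[O:2]=[C:7]([O:5][OH:3])C1CC1` a ring of the same three-carbon kind is attached to the carbonyl carbon C7. C7 also bears the doubly bound O2 and the singly bound O5. O5 is joined to O3, and O3 carries the hydrogen H3.

Which atoms change partners? The whole step as drawn is `CC[S@@:4](=O)C1CC1.C1CC1[C:7](=[O:2])[O:5][OH:3]>>CC[S:4](=O)(C1CC1)=[O:3].C1CC1[C:7]([OH:2])=[O:5]`. S4-O3 forms and O3-O5 breaks, so the oxygen O3 passes from the group on C7 to the sulfur. O3-H3 breaks and H3-O2 forms, so the hydrogen H3 passes to O2. Two bonds form and two break. In the same step, O5-C7 rises to a double bond and C7-O2 drops to a single bond. On the right, S4 carries two oxygen atoms beside its ethyl group and its ring, and the acid `[O:5]=[C:7]([OH:2])C1CC1` has its hydrogen on O2.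

The step drawn here, read from left to right, is an oxidation of a sulfoxide to a sulfone by a peracid. The barrier is computed for the neutral sulfoxide and the neutral peracid in the gas phase, so it gives no rate, and this step alone does not show how a sulfoxide compares with its sulfide.

Where do the structures behind the energies come from? The saddle point and the minima on both sides were optimised at B3LYP-D3(BJ)/def2-SVP, and each other level in this text is a single point on those geometries. Two questions stay open. How far does the barrier differ from level to level? And how far does the reaction energy differ? The level is B3LYP-D3(BJ)/def2-SVP in the gas phase, the energies are given in electronic energy and a barrier is counted from the separated molecules, unless something else is named.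

What does leaving the geometry's own level do to the barrier? Begin with the levels built on the same functional as that level, then turn to the two with other functionals. For the first of these, going from B3LYP-D3(BJ)/def2-SVP to B3LYP/6-31G(d)//B3LYP-D3(BJ)/def2-SVP, in electronic energy in the gas phase, raises the barrier, counted from the separated molecules, by 3.9 kcal/mol (this shift includes the effect of dropping the dispersion correction). Next comes the dispersion term, and at B3LYP-D3(BJ)/def2-SVP, in electronic energy, the D3(BJ) dispersion term lowers the barrier, counted from the separated molecules, by 5.4 kcal/mol. Turning to the other functionals, going from B3LYP-D3(BJ)/def2-SVP to M06-2X/def2-TZVP//B3LYP-D3(BJ)/def2-SVP, in electronic energy in the gas phase, raises the barrier, counted from the separated molecules, by 15.3 kcal/mol. For the remaining level, going from B3LYP-D3(BJ)/def2-SVP to ωB97X-D/def2-TZVP//B3LYP-D3(BJ)/def2-SVP, in electronic energy in the gas phase, raises the barrier, counted from the separated molecules, by 10.5 kcal/mol.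

What, then, is the barrier itself at each level? On the geometries optimised at B3LYP-D3(BJ)/def2-SVP, the saddle point's and those of the minima on both sides, the barrier in electronic energy above the separated molecules in the gas phase comes to 5.8 kcal/mol at B3LYP-D3(BJ)/def2-SVP, 9.7 kcal/mol at B3LYP/6-31G(d), 11.2 kcal/mol at B3LYP/def2-SVP, 21.1 kcal/mol at M06-2X/def2-TZVP and 16.3 kcal/mol at ωB97X-D/def2-TZVP.

Now the two ends of the step, the sulfone `CCS(=O)(=O)C1CC1` and the acid against the two starting molecules. How do they stand to each other at each level? The calculation arrives at a reaction energy of -53.6 kcal/mol at B3LYP-D3(BJ)/def2-SVP in the gas phase, in electronic energy, between the separate, relaxed molecules of the two sides. Next stand a reaction energy of -55.0 kcal/mol at B3LYP/6-31G(d)//B3LYP-D3(BJ)/def2-SVP in the gas phase, in electronic energy, between the separate, relaxed molecules of the two sides and a reaction energy of -52.5 kcal/mol at B3LYP/def2-SVP//B3LYP-D3(BJ)/def2-SVP in the gas phase, in electronic energy, between the separate, relaxed molecules of the two sides. The pair of levels with other functionals gives a reaction energy of -70.8 kcal/mol at M06-2X/def2-TZVP//B3LYP-D3(BJ)/def2-SVP in the gas phase, in electronic energy, between the separate, relaxed molecules of the two sides and a reaction energy of -72.9 kcal/mol at ωB97X-D/def2-TZVP//B3LYP-D3(BJ)/def2-SVP in the gas phase, in electronic energy, between the separate, relaxed molecules of the two sides.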